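`C#C[CH2:9][NH:7][CH:1]=[O:8]`

Four atoms, C1, N7, C9 and O8, make up the ring at the saddle point of this step: `C#C[CH2:9][NH:7][CH:1]=[O:8]>>[H]/[N:7]=[CH:1]/[O:8][CH2:9]C#C`. A class here gathers steps in which the same bonds change; in this step a carbon-oxygen bond forms, a carbon-nitrogen bond breaks, a carbon-nitrogen single bond becomes a double bond and a carbon-oxygen double bond becomes a single bond; its fellow members are steps that start from one molecule, from two public data sets, recomputed here. The sorting looks at the changing bonds and at which of them share an atom, at nothing beyond in the molecule; the members hold up to 10 non-hydrogen atoms.

The reactant is a formamide. C1 is its carbonyl carbon: it bears one hydrogen, O8 through a double bond, and N7 through a single bond. O8 has no other neighbour. N7 bears one hydrogen of its own and a propargyl group, attached through the methylene carbon C9. C9 bears two hydrogens, and its remaining neighbour is the inner carbon of a terminal alkyne. O8 and N7 are both attached to C1, so the atom that C9 leaves and the atom that C9 joins are neighbours of one and the same carbon. The propargyl group changes its point of attachment as a unit, through C9. N7-C9 breaks, and O8-C9 forms. In the same step, C1-N7 rises to a double bond and O8-C1 drops to a single bond. The product is an imidate, an isomer of the reactant. The propargyl group now stands on O8, which bears C1 and C9 through single bonds, while N7 bears its hydrogen and a double bond to C1.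

Both barriers count from the minimum at the reactant end of the path, at B3LYP-D3(BJ)/def2-SVP, with geometries and harmonic frequencies of that level, as an ideal gas at 298.15 K and 1 atm; in this class one molecule passes through the saddle point. Three terms lead from the electronic barrier to the free energy of activation: zero-point energy, thermal enthalpy, and minus the temperature times the entropy, each as a change. This step has an electronic barrier of 68.8 kcal/mol; in free energy it stands at 66.2 kcal/mol: a correction of -2.6 kcal/mol. Over 111 counted steps of the class: a median correction of -2.3 kcal/mol, -3.1 kcal/mol to -1.1 kcal/mol for four in five; this step's correction lies inside that range. The rule to carry over: electronic barrier less 2.3 kcal/mol gives the barrier in free energy, within 1.2 kcal/mol for at least four in five counted steps. Applied here the rule yields 66.5 kcal/mol, the calculation 66.2 kcal/mol; that leaves 0.3 kcal/mol, which is inside the margin.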